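The forecaster could see the drawn structures, the bonds that change, the level, the medium and what was asked; it could see no number of the calculation. What lay before it was this step: `[cH:8]1[cH:7][cH:2][n:4][n:11][cH:3]1.CC(=O)O[CH:10]=[CH2:1]>>CC(=O)O[C@H:10]1[C@@H:3]2[CH:8]=[CH:7][C@@H:2]([N:4]=[N:11]2)[CH2:1]1`.

The step drawn here, read from left to right, is a Diels-Alder reaction of an azine with an alkene.

Partner A is `[cH:8]1[cH:7][cH:2][n:4][n:11][cH:3]1`, which bears C2, C3, N4, C7, C8 and N11, and partner B is `[CH2:1]=[CH:10]OC(C)=O`, which bears C1 and C10. Two bonds form, C2-C1 and C3-C10, so a two-carbon bridge comes to span C2 and C3 of the six-membered ring. In the drawn product a double bond joins N4 and N11, another joins C7 and C8, C1-C10 has dropped from a double to a single bond, and the ester oxygen stays on C10.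

What should the climb cost? The forecaster reasoned that the ring would act as the four-atom component and lose a great deal of stabilization. It judged partner B a moderate donor, so the interaction should be weak. The forecaster inferred its figure for the barrier from these two points.

Where should the new bonds stand at the saddle point? The forecaster reasoned that the ring nitrogens would draw density away from C2 and C3. It expected the ester oxygen to push density onto C1, which should make C1 the nucleophilic end. C2-C1 should then be the shorter forming bond, and C3-C10 should stay clearly longer. The forecaster guessed a length for each from these thoughts.

Where on the path should the saddle point lie? The forecaster argued that the product would lie not much below the separated molecules, so the transition state should sit roughly midway.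

Does one saddle point connect the two sides? The path runs in one stage, and the saddle point has a single imaginary frequency of 570i cm-1.

How long are the forming bonds there? The optimised structures give C2-C1 measuring 2.02 Å at the transition state and C2-C1 measuring 1.55 Å at the product end of the path. On this length, the blind forecast of 2.15 Å for C2-C1 at the transition state turned out 0.13 Å too long, which counts as a hit. Across the ring, the structures have C3-C10 measuring 2.20 Å and C3-C10 measuring 1.56 Å at the product end of the path. The blind forecast of 2.45 Å for C3-C10 at the transition state turned out 0.25 Å too long.

How far have the bonds come at this point? Charges are IAO charges and bond orders are Wiberg bond orders in the IAO basis, at B3LYP-D3(BJ)/def2-SVP. The saddle point carries a bond order of 0.49 for C2-C1 at the transition state and a bond order of 0.38 for C3-C10. Within the ring it carries a bond order of 1.67 for N4-N11 and a bond order of 1.63 for C8-C7. C2-C1 stands at 51% of its change in bond order, and C3-C10 stands at 40% of its change in bond order. On average the two forming bonds stand at 46% of their change in bond order. As to the place of the saddle point on the path, the blind forecast that the transition state would be central holds: this is a central transition state.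

What remains is the energy. The level is ωB97M-V/def2-TZVP//B3LYP-D3(BJ)/def2-SVP in the gas phase, the energies are given in electronic energy and a barrier is counted from the separated molecules, unless something else is named. Over the whole step the calculation has a reaction energy of -13.7 kcal/mol at ωB97M-V/def2-TZVP//B3LYP-D3(BJ)/def2-SVP in the gas phase, in electronic energy, between the separate, relaxed molecules of the two sides.

Distortion and interaction come next. The 28.0 kcal/mol of electronic energy to distort partner A, the 14.6 kcal/mol of electronic energy to distort partner B and the electronic interaction energy of -19.1 kcal/mol between them add up to the barrier of 23.5 kcal/mol in electronic energy above the separated molecules at B3LYP-D3(BJ)/def2-SVP in the gas phase.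

How high is the barrier, then? On the geometries optimised at B3LYP-D3(BJ)/def2-SVP, the saddle point's and those of the minima on both sides, the barrier in electronic energy above the separated molecules in the gas phase comes to 23.5 kcal/mol at B3LYP-D3(BJ)/def2-SVP, 22.8 kcal/mol at M06-2X/6-31G(d), 25.7 kcal/mol at ωB97X-D/def2-SVP, 29.4 kcal/mol at ωB97X-D/def2-TZVP and 26.5 kcal/mol at ωB97M-V/def2-TZVP. The blind forecast of 30.0 kcal/mol for the barrier in electronic energy above the separated molecules at ωB97M-V/def2-TZVP//B3LYP-D3(BJ)/def2-SVP in the gas phase turned out 3.5 kcal/mol too high.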